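Look at the step as drawn: `COC(OC)[C:4]#[N+:9][S-:3].C[C:5]#[C:6]C(F)F>>COC(OC)[c:4]1[n:9][s:3][c:5](C)[c:6]1C(F)F`. C4 carries the carbon with two methoxy groups and is triply bonded to N9, which bears a formal positive charge; S3, bonded to N9, bears a formal negative charge. In the other partner, C5 bears a methyl group and C6 a difluoromethyl group, and these two carbons are joined by a triple bond. As drawn, from left to right, this step is a 1,3-dipolar cycloaddition of a nitrile sulfide to an alkyne. Two bonds form, C4-C6 and S3-C5. The product as drawn holds a five-membered ring.

What has to be known before anyone quotes a barrier for this step? Which kind of energy is meant, and from which zero is it counted? How far does the number move when the kind of energy changes? Energies are given in electronic energy at ωB97M-V/def2-TZVP//B3LYP-D3(BJ)/def2-SVP in the gas phase and a barrier is counted from the complex of the two partners, unless something else is named.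

Reaching the saddle point takes a barrier that comes to 14.6 kcal/mol in electronic energy above the complex of the two partners at ωB97M-V/def2-TZVP//B3LYP-D3(BJ)/def2-SVP in the gas phase. Is that bare figure enough? Zero-point energy is the vibrational energy that a molecule keeps even in its lowest state. With this term included, the step has a barrier that comes to 14.8 kcal/mol in electronic energy with zero-point energy above the complex of the two partners at ωB97M-V/def2-TZVP//B3LYP-D3(BJ)/def2-SVP in the gas phase. What does the term do at the level of the geometries? At B3LYP-D3(BJ)/def2-SVP in the gas phase, electronic energy with zero-point energy in place of electronic energy moves the barrier, counted from the complex of the two partners, by 0.2 kcal/mol: the two values count as about the same.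

Enthalpy is the next kind to check. Here the step shows a barrier that comes to 13.8 kcal/mol in enthalpy above the complex of the two partners at ωB97M-V/def2-TZVP//B3LYP-D3(BJ)/def2-SVP in the gas phase.

Free energy needs the same scrutiny. The harmonic treatment brings a barrier that comes to 17.7 kcal/mol in free energy (harmonic, 1 atm) above the complex of the two partners at ωB97M-V/def2-TZVP//B3LYP-D3(BJ)/def2-SVP in the gas phase. And at the level of the geometries? At B3LYP-D3(BJ)/def2-SVP in the gas phase, free energy (harmonic, 1 atm) in place of electronic energy raises the barrier, counted from the complex of the two partners, by 3.1 kcal/mol.

Does the treatment of the low modes matter? Handling them after Grimme brings a barrier that comes to 16.3 kcal/mol in free energy (low modes after Grimme, 1 atm) above the complex of the two partners at ωB97M-V/def2-TZVP//B3LYP-D3(BJ)/def2-SVP in the gas phase.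

One choice remains open: the standard state. For the harmonic treatment, the other choice brings a barrier that comes to 17.7 kcal/mol in free energy (harmonic, 1 M) above the complex of the two partners at ωB97M-V/def2-TZVP//B3LYP-D3(BJ)/def2-SVP in the gas phase. For the low modes after Grimme, it brings a barrier that comes to 16.3 kcal/mol in free energy (low modes after Grimme, 1 M) above the complex of the two partners at ωB97M-V/def2-TZVP//B3LYP-D3(BJ)/def2-SVP in the gas phase.

Where does the path end, once the saddle point is passed? The step has a reaction energy that comes to -83.5 kcal/mol in electronic energy between the minima at the two ends of the path at ωB97M-V/def2-TZVP//B3LYP-D3(BJ)/def2-SVP in the gas phase. The calculation also reports a reaction energy that comes to -75.7 kcal/mol in electronic energy between the minima at the two ends of the path at B3LYP-D3(BJ)/def2-SVP in the gas phase.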